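`CC(=O)/[CH:8]=[C:9](/[C:1](C)=O)[NH2:3]`

Two bonds carry the step: C1-C8 forms and C9-C1 breaks. In the reactant `CC(=O)/[CH:8]=[C:9](/[C:1](C)=O)[NH2:3]` the acetyl carbon C1 is attached to C9, the alkene carbon that also bears the amino nitrogen N3, and C8 is the other alkene carbon, which holds one hydrogen and an acetyl group of its own. In the product `CC(=O)[CH:8]([C:1](C)=O)[C-:9]=[NH2+:3]` the acetyl group has moved over to the neighbouring carbon, so C8 now bears both acetyl groups. C9 is left with two partners, C8 and N3, and it is drawn with a negative formal charge beside a positive one on N3. In the drawn structures C9-C8 drops to a single bond and C9-N3 rises to a double bond. At the saddle point the reacting atoms C1, C8 and C9 form a ring of three atoms.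

The saddle point and the minima on both sides of it were optimised at B3LYP-D3(BJ)/def2-SVP in the gas phase; every other level enters as a single point on those geometries. How high is the climb to this saddle point, and by how much does the number move from one level to the next? A convention comes before any energy: unless something else is named, an energy here is an electronic energy at B3LYP-D3(BJ)/def2-SVP in the gas phase, and a barrier is counted from the minimum at the reactant end of the path.

For the acetyl shift the calculation gives the barriers side by side: with the saddle point and the minima on both sides kept as optimised at B3LYP-D3(BJ)/def2-SVP, the barrier in electronic energy above the minimum at the reactant end of the path in the gas phase comes to 64.4 kcal/mol at B3LYP-D3(BJ)/def2-SVP, 64.5 kcal/mol at B3LYP/def2-SVP and 62.5 kcal/mol at ωB97M-V/def2-TZVP.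

What does the product cost relative to the reactant? At the geometry's own level the calculation gives a 50.8 kcal/mol reaction energy in electronic energy between the minima at the two ends of the path at B3LYP-D3(BJ)/def2-SVP in the gas phase. With the dispersion term left out it gives a 51.5 kcal/mol reaction energy in electronic energy between the minima at the two ends of the path at B3LYP/def2-SVP//B3LYP-D3(BJ)/def2-SVP in the gas phase. The third level gives a 45.4 kcal/mol reaction energy in electronic energy between the minima at the two ends of the path at ωB97M-V/def2-TZVP//B3LYP-D3(BJ)/def2-SVP in the gas phase.

The shifts of the barrier against the geometry's own level come next, in the same order of levels. According to the calculation, at B3LYP-D3(BJ)/def2-SVP, in electronic energy, the D3(BJ) dispersion term moves the barrier, counted from the minimum at the reactant end of the path, by 0.2 kcal/mol, which counts as about the same. For the remaining level the calculation finds that, in electronic energy in the gas phase, the change from B3LYP-D3(BJ)/def2-SVP to ωB97M-V/def2-TZVP//B3LYP-D3(BJ)/def2-SVP lowers the barrier, counted from the minimum at the reactant end of the path, by 1.9 kcal/mol.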